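In `C[SiH:9](C)[CH2:8]/[CH:1]=[CH:6]/c1ccccc1Cl` the silicon atom Si9 carries one hydrogen and two methyl groups and is bonded to the methylene carbon C8. C8 is joined to C1, and C1 and C6 are the two carbons of a double bond, each bearing one hydrogen. C6 also carries an aryl group, a benzene ring with a chlorine atom on the ring carbon next to the point of attachment, and this aryl group and C8 are drawn trans across the double bond. The step as drawn is `C[SiH:9](C)[CH2:8]/[CH:1]=[CH:6]/c1ccccc1Cl>>C[SiH:9](C)[C@@H:6](c1ccccc1Cl)[CH:1]=[CH2:8]`. As drawn, from left to right, this step is a 1,3-silyl shift of an allylsilane. Silicon is attached to C8 on the left of the arrow and to C6 on the right, and these two carbons are the ends of a three-carbon chain with C1 in the middle. The Si9-C8 bond breaks and the Si9-C6 bond forms. C8-C1 rises to a double bond and C1-C6 drops to a single bond. The atoms on the two sides of the arrow are the same, so reactant and product are isomers. The methyl groups and the hydrogen stay on silicon, and the aryl group stays on C6. In `C[SiH:9](C)[C@@H:6](c1ccccc1Cl)[CH:1]=[CH2:8]` the new double bond ends in the methylene carbon C8, and C6 is a saturated carbon bearing hydrogen, the aryl group, the silyl group and the vinyl group. These four different groups make C6 a stereocentre, and the product is drawn as a single enantiomer. Electronic energies in the gas phase, barriers from the reactant at its lowest located minimum; both levels on geometries from B3LYP-D3(BJ)/def2-SVP. 46.4 kcal/mol at B3LYP-D3(BJ)/def2-SVP, 46.9 kcal/mol at ωB97M-V/def2-TZVP: this step's barrier moves by +0.5 kcal/mol between the two. Eight of ten of the 34 steps of its class computed alike show a move between -2.7 kcal/mol and -0.1 kcal/mol, with a median of -1.7 kcal/mol: this step lies over the upper end of that span. In eight of ten or more of these steps the class's median, added to the barrier at B3LYP-D3(BJ)/def2-SVP, gave the barrier at ωB97M-V/def2-TZVP to within 1.6 kcal/mol: on a next step of the class computed alike allow for that much. Tried on this step: 44.7 kcal/mol expected, 46.9 kcal/mol found at ωB97M-V/def2-TZVP: off by 2.2 kcal/mol, outside the allowance.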